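`C=[C:2](O)[C:1](=[O:8])/[C:9](O)=[CH:4]\N`

Take the drawing first and see which groups stand where. C2 carries a hydroxyl group and a methylene end. Its neighbour C1 is a carbonyl carbon, with O8 on it. Next along the chain comes C9, which bears a second hydroxyl group, and C9 is doubly bonded to C4, the carbon that bears the amino group. Here is the reaction: `C=[C:2](O)[C:1](=[O:8])/[C:9](O)=[CH:4]\N>>C=[C:2](O)[CH:4](N)[C:9](O)=[C:1]=[O:8]`. What do you see change? C2-C4 forms and C1-C2 breaks, so C2 goes from C1 over to C4. C1-C9 rises to a double bond, and C9-C4 drops to a single bond. C2 keeps its hydroxyl group and its methylene end, and O8 stays on C1. At the transition state four of the labelled atoms form a ring, and outside it lies C1-O8, which is drawn double on both sides and changes only in its computed bond order.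

What would you make of that from the structures alone? From these structures one would expect the amino nitrogen to push its lone pair through C4 and C9. The forecaster reasoned that C1-C2 would then give up its electrons to C2, and that C2 would attack C4. The forecaster expected C1-C2 cleavage to lead and C2-C4 formation to lag. The transition state should therefore be late, with a geometry closer to the ketene and enol pair than to the reactant. The forecaster assumed that a separated charged pair would be no real minimum, so the path should run in one stage. The forecaster argued that trading a ketone for a ketene would make the step uphill. The barrier should reflect that cost and the four-membered bridging geometry.

Now to the calculation. What follows is electronic energy at B3LYP-D3(BJ)/def2-SVP in the gas phase wherever nothing else is named, with each barrier counted from the minimum at the reactant end of the path. For the bonds, by bond order is meant the Wiberg bond order in the IAO basis. Put your eye on C2-C4 and C1-C2. At 49% of the stretch of the path in which the bonds change the electronic energy at B3LYP-D3(BJ)/def2-SVP in the gas phase is 70.3 kcal/mol above the minimum at the reactant end of the path, with C2-C4 at 1.98 Å (bond order 0.38), C1-C2 at 1.67 Å (0.71).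

Where does the transition state lie? The transition state lies at 58% of the stretch of the path in which the bonds change. The blind forecast that the transition state would be late does not hold: judged by how far the bond changes have come, the transition state is central. How high does that point stand? The calculation gives a barrier of 72.0 kcal/mol in electronic energy above the minimum at the reactant end of the path at B3LYP-D3(BJ)/def2-SVP in the gas phase. Beside it stands a barrier of 71.0 kcal/mol in electronic energy above the minimum at the reactant end of the path at ωB97M-V/def2-TZVP//B3LYP-D3(BJ)/def2-SVP in the gas phase. The blind forecast of 38.0 kcal/mol for the barrier in electronic energy above the minimum at the reactant end of the path at B3LYP-D3(BJ)/def2-SVP in the gas phase came out 34.0 kcal/mol too low. The blind forecast that C1-C2 would change before C2-C4 along the path has the bond orders leaning against it: they put C2-C4 ahead, though the lead is not wide enough on every measure for a firm call. And the shape of the path? The forecast that the path would run in one stage holds: the path runs in one stage.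

Return to C2-C4 and C1-C2 once more. At 76% of the stretch of the path in which the bonds change the electronic energy at B3LYP-D3(BJ)/def2-SVP in the gas phase is 65.7 kcal/mol above the minimum at the reactant end of the path, with C2-C4 at 1.69 Å (bond order 0.76), C1-C2 at 1.95 Å (0.31). At 76% of that stretch the path is not yet at its end: the energy there lies 40.0 kcal/mol above the minimum at the product end of the path. The step carries a 25.7 kcal/mol reaction energy in electronic energy between the minima at the two ends of the path at B3LYP-D3(BJ)/def2-SVP in the gas phase.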